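`N#CC[N:3]=[N+:9]=[N-:1].CC(=O)N[C:4](C)=[CH2:5]>>CC(=O)N[C@@:4]1(C)[N:1]=[N:9][N:3](CC#N)[CH2:5]1`

`N#CC[N:3]=[N+:9]=[N-:1].C[C:4](C)=[CH2:5]>>C[C:4]1(C)[N:1]=[N:9][N:3](CC#N)[CH2:5]1`

Taken from left to right as drawn, each of the two reactions is a 1,3-dipolar cycloaddition of an azide to an alkene.

A single change separates the two drawings: the acetamido member has an acetamido group on C4, and the methyl member has a methyl group there. On the left-hand side of each reaction stand two molecules. One is the azide, a chain of three nitrogens, N3, N9 and N1, with a cyanomethyl group on N3 and N1 at the free end; formally N9 carries the plus charge and N1 the minus charge. The other is an alkene whose double bond joins the methylene end C5 to C4, and C4 carries a methyl group in both members besides the group that varies. On the right-hand side stands one molecule, with a five-membered ring of N1, N9, N3, C5 and C4 and no formal charges. The right-hand side has two bonds that the left-hand side lacks: N3-C5 and N1-C4. No bond is gone entirely: N3-N9 drops to a single bond, and C5-C4 drops to a single bond. The changed group stands directly on C4 on both sides, on an atom whose bonds change. On the left C4 is an alkene carbon; on the right it is a ring carbon bonded to N1 and C5. In the acetamido group, the nitrogen is the atom bonded to C4, and the carbonyl lies one bond beyond it.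

Reaction energies are ranked with their signs, the more negative being the lower, and not ranked at 1.0 kcal/mol or less apart; either member's reaction energy is a difference between the separate, relaxed molecules of the two sides: right-hand side less left-hand side; neither the kind of energy nor the level changes: each number is an electronic reaction energy at B3LYP-D3(BJ)/def2-SVP; reactants and products keep their gas-phase structures, and the solvent model is applied to these in a single-point calculation.

The reaction energies in the gas phase are -31.4 kcal/mol (the acetamido member) and -31.8 kcal/mol (the methyl member); neither is named as the lower, since 0.4 kcal/mol is too close to call.

The acetamido member's reaction energy in a conductor-like polarizable continuum model of toluene amounts to -31.1 kcal/mol, the methyl member's to -32.3 kcal/mol: the methyl member is lower in reaction energy by 1.2 kcal/mol.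

The difference, the methyl member's reaction energy less the acetamido member's, is itself a reaction energy: that of a formal exchange, the methyl member's reaction run forwards and the acetamido member's run backwards.

The acetamido member's reaction energy shifts by +0.3 kcal/mol between the gas phase and the conductor-like model of toluene; the methyl member's shifts by -0.5 kcal/mol; the difference was -0.4 kcal/mol and becomes -1.2 kcal/mol: a change of 0.8 kcal/mol.

The count for this class covers 837 pairs built from 758 reactions: a pair's difference changes by a median of 0.3 kcal/mol, against 0.5 kcal/mol for a reaction energy alone, both as sizes; in eight pairs out of ten the change is 0.7 kcal/mol or less; of 574 pairs with a lower member in the gas phase, that member is still the lower in the conductor-like model of toluene in 541, the other one in none, and the call is too close in 33; this pair is one of the pairs counted for the class.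

For one more pair from the class, the difference in the gas phase is kept as the estimate in the conductor-like model of toluene, with 0.7 kcal/mol either way covering eight cases out of ten; the ranking is kept in 541 of 574 ranked pairs; a difference changes by 0.3 kcal/mol in the median, a reaction energy on its own shifts by 0.5 kcal/mol: more, though not twice as much; the accuracy of the continuum model is not what these counts test.

Carried over unchanged, this pair's difference would be off by 0.8 kcal/mol, outside the 0.7 kcal/mol allowed; in the gas phase no lower member can be named, while in the conductor-like model of toluene the methyl member lies lower.

How often such an estimate holds was counted on some computed cases of the class; for further cases it may hold less often.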